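`N#C[C@@:2]12[CH:8]=[CH:11][C@@H:3]([CH2:7][CH2:4]1)[C:9](C#N)=[C:6]2C#N>>N#C[c:2]1[cH:8][cH:11][cH:3][c:9](C#N)[c:6]1C#N.[CH2:7]=[CH2:4]`

`N#C[C:6]1=[C:9](C#N)[C@@H:3]2[CH:11]=[CH:8][C@@:2]1(Cl)[CH2:4][CH2:7]2>>N#C[c:6]1[c:2](Cl)[cH:8][cH:11][cH:3][c:9]1C#N.[CH2:7]=[CH2:4]`

Each of the two reactions drawn here, read from left to right, is a retro-Diels-Alder loss of an alkene from a bicyclooctadiene to an arene.

The cyano member and the chloro member share one carbon skeleton. C2 and C3 are its bridgeheads, and C3 carries a hydrogen. Three bridges of two carbons each join them: C8 and C11, linked by a double bond; C6 and C9, also linked by a double bond and each bearing a cyano group; and the methylene pair C4 and C7. In both reactions C2-C4 and C3-C7 break, and no bond forms as drawn. C7-C4 rises to a double bond, and this pair of carbons departs as ethene. The atoms C2, C8, C11, C3, C9 and C6 make up the ring of the arene. The one group that differs stands on C2: a cyano group in the cyano member, a chlorine atom in the chloro member. It therefore sits directly on a reacting atom, the bridgehead that loses its bond to C4. The arene of the cyano member bears three cyano groups, on C2, C6 and C9. The arene of the chloro member bears chlorine on C2 and cyano groups on C6 and C9.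

Either member's barrier starts from the reactant at its lowest located minimum; the level and the medium stay the same throughout: B3LYP-D3(BJ)/def2-SVP, in the gas phase; no lower barrier is named where the two lie within 1.0 kcal/mol; one set of geometries, from B3LYP-D3(BJ)/def2-SVP, serves both kinds of energy, and the harmonic frequencies come from there too; a free energy here means 298.15 K and an ideal gas at 1 atm for every molecule.

For the cyano member the barrier in electronic energy is 27.6 kcal/mol, for the chloro member it is 29.9 kcal/mol; the cyano member's is the lower by 2.3 kcal/mol.

The barriers in free energy are 24.6 kcal/mol for the cyano member and 26.9 kcal/mol for the chloro member: the two lie 2.3 kcal/mol apart, and the cyano member has the lower barrier.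

The change from electronic energy to free energy moves the cyano member's barrier by -3.0 kcal/mol and the chloro member's by -3.0 kcal/mol; the gap, the chloro member's barrier less the cyano member's, stays at +2.3 kcal/mol: unchanged to the tenth.

Over 130 counted pairs, made of 110 reactions of this class, barriers move by 2.9 kcal/mol in the median, gaps by 0.2 kcal/mol, each taken without its sign; in eight of ten pairs the gap moves by 0.6 kcal/mol at most; taken over the 61 pairs whose gap is called in electronic energy: the same order in free energy in 60, the other order in none, too close to call in 1; the class's count takes in this pair too.

Where a further pair of the class comes in, take the gap in electronic energy as the estimate of the gap in free energy, usually to within 0.6 kcal/mol; a barrier by itself moves by 2.9 kcal/mol in the median, at least twice as far as a gap (0.2 kcal/mol); these numbers leave aside how near the harmonic treatment comes to the truth.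

Here the gap moves by 0.0 kcal/mol, which is within the allowance of 0.6 kcal/mol; the cyano member has the lower barrier in electronic energy and in free energy alike: the order holds.

How often such an estimate holds was counted on some computed cases of the class; for further cases it may hold less often.

Outside that comparison, on the same geometries, the more reliable ωB97M-V/def2-TZVP gives electronic barriers of 34.9 kcal/mol for the cyano member and 36.5 kcal/mol for the chloro member.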